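Draw the two peracids and start at the acyl carbon. In `[O:2]=[C:7]([O:10][OH:5])C(F)(F)F` C7 carries a trifluoromethyl group, in `C[C:7](=[O:2])[O:10][OH:5]` a methyl group, and the alkene `[CH2:3]=[C:8](C)C` is the same in both reactions. C7 also carries the carbonyl oxygen O2 and the oxygen O10, and O10 is bonded to O5, which holds H5. Across the step C3-O5 and C8-O5 form, O5-O10 and O5-H5 break, and H5-O2 forms. As drawn, O10-C7 rises to a double bond, while C7-O2 and C3-C8 each drop to a single bond. So the varied group stands on an atom that keeps its neighbours while its two bonds to oxygen swap order.

From these structures the forecaster reasoned that the trifluoromethyl group would pull density from the carbonyl and through it from the peroxide oxygens. It reasoned that O5 would then be more electrophilic and O5-O10 more readily cleaved. The forecaster judged that the methyl group would do nothing to help O5 in this way. The forecaster expected the lower barrier for the trifluoromethyl member, and it guessed a definite size for the gap.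

Unless something else is named, an energy here is an electronic energy at ωB97M-V/def2-TZVP on geometries from B3LYP-D3(BJ)/def2-SVP in the gas phase, and a barrier is counted from the separated molecules. The blind forecast that the trifluoromethyl member would have the lower barrier holds: the barrier in electronic energy above the separated molecules at ωB97M-V/def2-TZVP//B3LYP-D3(BJ)/def2-SVP in the gas phase for the trifluoromethyl member, 14.7 kcal/mol, is lower than that for the methyl member, 21.7 kcal/mol. On the size of the difference, the blind forecast of 4.0 kcal/mol for the gap by which the trifluoromethyl member would lie below the other, both barriers taken in electronic energy above the separated molecules at ωB97M-V/def2-TZVP//B3LYP-D3(BJ)/def2-SVP in the gas phase, came out 3.0 kcal/mol too small. In the calculation, the barrier in electronic energy above the separated molecules at ωB97M-V/def2-TZVP//B3LYP-D3(BJ)/def2-SVP in the gas phase of the methyl member lies 7.0 kcal/mol above that of the trifluoromethyl member.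

Now the two transition states, bond by bond. The place to start is O10, the neighbour of C7, with the O5-O10 bond that has to break. O5-O10 at the transition state of the trifluoromethyl member, 1.78 Å, is shorter than that bond at the transition state of the methyl member, 1.84 Å. The bond orders are of Wiberg's kind, in the IAO basis, at B3LYP-D3(BJ)/def2-SVP. Measured that way, O5-O10 has covered 42% of the way to its product bond order at the transition state of the trifluoromethyl member, and O5-O10 has covered 47% of the way to its product bond order at the transition state of the methyl member.

The other bond at O5 that has to break is O5-H5. O5-H5 at the transition state of the trifluoromethyl member, 1.00 Å, and that bond at the transition state of the methyl member, 1.01 Å, are about the same, and the share of its change in bond order that O5-H5 has made at the transition state of the trifluoromethyl member, 4%, is smaller than that at the transition state of the methyl member, 10%.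

Turn then to the alkene, where O5 meets C3 and C8. C3-O5 at the transition state of the trifluoromethyl member, 2.12 Å, is longer than that bond at the transition state of the methyl member, 2.04 Å, and C8-O5 at the transition state of the methyl member, 2.13 Å, is shorter than that bond at the transition state of the trifluoromethyl member, 2.22 Å. For the same two bonds, the share of its change in bond order that C3-O5 has made at the transition state of the methyl member, 36%, is larger than that at the transition state of the trifluoromethyl member, 30%, and the share of its change in bond order that C8-O5 has made at the transition state of the trifluoromethyl member, 22%, is smaller than that at the transition state of the methyl member, 28%. The two alkene carbons can also be set beside each other within one structure. C3-O5 at the transition state of the trifluoromethyl member, 2.12 Å, is shorter than C8-O5, 2.22 Å, and C3-O5 at the transition state of the methyl member, 2.04 Å, is shorter than C8-O5, 2.13 Å. Within each structure, the new bond to the hydrogen is worth setting beside the breaking peroxide bond. At the transition state of the trifluoromethyl member, H5-O2 is less advanced than O5-O10, and at the transition state of the methyl member, H5-O2 is less advanced than O5-O10. Placed on the path, the transition state is early in both members. At the end of the step, in the calculation, the reaction energy in electronic energy between the separate, relaxed molecules of the two sides at ωB97M-V/def2-TZVP//B3LYP-D3(BJ)/def2-SVP in the gas phase for the trifluoromethyl member, -54.4 kcal/mol, is lower than that for the methyl member, -51.0 kcal/mol.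

One distance remains, the stretch that H5 must cross to reach O2. H5-O2 at the transition state of the trifluoromethyl member, 1.75 Å, is longer than that bond at the transition state of the methyl member, 1.61 Å. Does the H5-O2 distance at the transition state go along with the barrier?

In this pair the lower barrier in electronic energy above the separated molecules at ωB97M-V/def2-TZVP//B3LYP-D3(BJ)/def2-SVP in the gas phase goes with the longer H5-O2 distance at the transition state.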